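The forecaster could see the structures and the bonds that change, and it could see no number of the calculation. The reaction as drawn is `C(N(C)C)([C@H]1CNC2(CC1)CCN(CC2)c1c2c([nH]cn2)[n:2]cn1)=O.[Br:8][CH2:3]c1ccc(F)cc1>>c12c([nH]cn2)[n+:2]([CH2:3]c2ccc(cc2)F)cnc1N1CCC2(CC1)CC[C@H](CN2)C(N(C)C)=O.[Br-:8]`.

On the left stands the substrate, with N2 in the six-membered ring of a fused pair of rings. N2 carries no hydrogen there and is bonded to two ring carbons. The fluorobenzyl bromide brings C3, a methylene carbon bonded to Br8 and to a ring that carries fluorine in the para position. On the right, N2 carries C3 and a formal positive charge, and Br8 stands alone as bromide with a formal negative charge. N2-C3 forms and C3-Br8 breaks. In kind, the step is an SN2 attack on an alkyl halide by the ring nitrogen of a pyridine-type heteroarene.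

What barrier should such a step have? The forecaster reasoned that the step would separate charge and that this would be costly. It reasoned that the ring beside the benzylic carbon would stabilise that carbon at the transition state. The forecaster expected the amino group on the fused rings to make N2 more nucleophilic. The forecaster thought the resulting cation would be well delocalized. It thought the large substrate would help to hold the developing charges together. The fused ring beside N2 was thought to hinder the attack mildly. The forecaster expected contacts between the two reactants to add to the barrier. From these opposing effects it inferred one value for the barrier.

How far should the two bonds stretch? The forecaster reasoned that C3-Br8 would need considerable stretching to stabilise the charge. It expected N2-C3 to be somewhat longer at the benzylic transition state than in a methyl analogue.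

Now the height. The origin of the geometries and energies is OrbMol v2 (a neural network potential). Gas-phase electronic energy is meant, measured from the complex of both partners, unless noted. The calculation finds a barrier of 34.5 kcal/mol. The blind forecast of 21.0 kcal/mol for the barrier was 13.5 kcal/mol too low. The barrier belongs to one initial conformer.

What is the arrangement around C3? The computed saddle point shows an angle N2-C3-Br8 of 153° at the saddle.

What bonding do the two bonds show in that structure? Wiberg bond orders and charges stem from GFN2-xTB. The saddle point has N2-C3 with a bond order of 0.34 in the transition structure and C3-Br8 with a bond order of 0.44.

The distances come next. On the reactant side the computation shows C3-Br8 of length 1.97 Å at the path's reactant end, and the saddle point shows C3-Br8 of length 2.58 Å in the transition structure. The forecast of 2.52 Å for C3-Br8 proved 0.06 Å too short.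

The other bond remains. In the product the optimised structure has an N2-C3 distance of 1.49 Å at the end of the path, and the saddle point shows an N2-C3 length of 1.97 Å in the transition structure. The guess of 2.08 Å for N2-C3 lay 0.11 Å too long. The potential approximates ωB97M-V in def2-TZVPD.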